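`C[C@@:2]1(c2ccncc2)[CH2:6][CH:7]=[N:1]1>>C/[C:2](c1ccncc1)=[N:1]\[CH:7]=[CH2:6]`

`C[Si](C)(C)O[C@:2]1(C)[CH2:6][CH:7]=[N:1]1>>C[Si](C)(C)O/[C:2](C)=[N:1]/[CH:7]=[CH2:6]`

As drawn, from left to right, either reaction is a four-electron ring opening of a 1-azetine.

The single change between the two structures is the group on C2. In the 4-pyridyl member that group is a pyridine ring, tied to C2 through the ring carbon opposite its nitrogen. In the trimethylsiloxy member it is an oxygen tied to C2, and that oxygen also holds a silicon bearing three methyl groups. The rest of the drawing is shared. Each starting material is a four-membered ring of N1, C2, C6 and C7. C2 also carries a methyl group, C6 is a plain methylene, and C7 holds one hydrogen and a double bond to N1. Both reactions break one ring bond, C6-C2, and the ring opens. C7-N1 drops to a single bond, N1-C2 rises to a double bond, and C6-C7 rises to a double bond. The changed group sits directly on C2, one end of the breaking bond, and it stays there. Each product is an open chain: C6 and C7 make a vinyl group on N1, and C2 holds the methyl group and the changed group.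

The two barriers have the same kind of zero: the reactant at its lowest located minimum; a gap is called only where it is larger than 1.0 kcal/mol; the geometries come from the gas phase for both media; electronic energy and the level B3LYP-D3(BJ)/def2-SVP apply to every barrier here.

For the 4-pyridyl member the barrier in the gas phase is 31.6 kcal/mol, for the trimethylsiloxy member it is 23.2 kcal/mol: the two lie 8.4 kcal/mol apart, and the trimethylsiloxy member has the lower barrier.

The barriers in a conductor-like polarizable continuum model of acetonitrile are 32.3 kcal/mol for the 4-pyridyl member and 23.7 kcal/mol for the trimethylsiloxy member: the two lie 8.6 kcal/mol apart, and the trimethylsiloxy member has the lower barrier.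

Going from the gas phase to the conductor-like model of acetonitrile, the barrier of the 4-pyridyl member moves by +0.7 kcal/mol, that of the trimethylsiloxy member by +0.5 kcal/mol; with its sign, as the trimethylsiloxy member's barrier less the 4-pyridyl member's, the gap reads -8.4 kcal/mol and then -8.6 kcal/mol: a move of 0.2 kcal/mol.

Among 399 counted pairs that 336 reactions of the class form, 0.4 kcal/mol is the median size of a barrier's move and 0.4 kcal/mol that of a gap's; eight of ten gaps move by 0.9 kcal/mol or less; counted over the 266 pairs whose gap is called in the gas phase: the same order in the conductor-like model of acetonitrile in 248, the other order in none, too close to call in 18; this pair is one of those counted.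

If a further pair of this class is in question, the gap in the conductor-like model of acetonitrile is usually found within 0.9 kcal/mol of the gap in the gas phase; the barriers themselves move no further in this class: 0.4 kcal/mol in the median against 0.4 kcal/mol; the 0.9 kcal/mol comes from the spread of the gaps' moves and says nothing of the error of the continuum model.

With 0.2 kcal/mol, the move of this pair's gap lies within the allowance of 0.9 kcal/mol; the pair's order holds: the trimethylsiloxy member has the lower barrier in the gas phase and in the conductor-like model of acetonitrile.

How often such an estimate holds was counted on some computed cases of the class; for further cases it may hold less often.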